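Start with what you can read off the drawing, the groups on and next to the reacting atoms: `CCO[C:3]1=[C:7](OC)[C@H:9]2CC[C@@H:4]1[C:1]2=[O:8]>>CCO[C:3]1=[CH:4]CC[CH:9]=[C:7]1OC.[C-:1]#[O+:8]`. The step drawn here, read from left to right, is a cheletropic loss of carbon monoxide from a cyclic ketone to a diene. What is the reactant? It is a bicyclic ketone. Its carbonyl carbon C1 carries O8 and forms a one-carbon bridge between C4 and C9, and each of these two carbons carries one hydrogen. What sits next to them? C4 is bonded to C3, which bears an ethoxy group, and C9 is bonded to C7, which bears a methoxy group. C3 and C7 share a double bond, and a chain of two methylene groups links C4 to C9, which completes a six-membered ring spanned by the carbonyl bridge. Which bonds change? Two bonds break, C9-C1 and C4-C1, and C1 leaves with O8 as carbon monoxide, drawn with a triple bond, a negative charge on C1 and a positive charge on O8. In the six-membered ring of the diene, C7-C3 drops to a single bond, while C9-C7 and C3-C4 each rise to a double bond. A barrier is counted from the reactant at its lowest located minimum; the level is B3LYP-D3(BJ)/def2-SVP throughout, and the kind of energy is electronic; a solvent model enters by single points alone, on the geometries optimised in the gas phase. This step has a barrier of 35.2 kcal/mol in a conductor-like polarizable continuum model of acetonitrile and one of 36.4 kcal/mol in the SMD (solvation model based on density) continuum model of acetonitrile: a change of +1.2 kcal/mol. Across the 453 steps counted in this class, a median shift of +1.3 kcal/mol is found, and a span of +1.0 kcal/mol to +2.1 kcal/mol for eight of ten; this step, itself counted, lies within that span. When a further step of the class is taken up, the estimate of the barrier in the SMD model of acetonitrile is the value in the conductor-like model of acetonitrile plus 1.3 kcal/mol, plus or minus 0.8 kcal/mol, the span's greatest distance from the median; the margin takes up the spread of the shift: how near a continuum model comes to a real solvent is another matter; more than half of the median shift is margin here (0.8 kcal/mol of 1.3 kcal/mol): the direction carries to a further step, the size much less so. Taking this step as the case, 35.2 kcal/mol plus 1.3 kcal/mol is 36.5 kcal/mol, while the SMD model of acetonitrile gives 36.4 kcal/mol, a distance of 0.1 kcal/mol, inside the margin; had nothing been added, 1.2 kcal/mol would lie between the two.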